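Which bonds have to be made and which have to be broken in `Clc1ccccc1C[C:4]#[CH:5].C[S:2][OH:7]>>C[S@:2](/[CH:5]=[CH:4]/Cc1ccccc1Cl)=[O:7]`?

Two bonds have to be made, C4-H7 and C5-S2, and one has to be broken, O7-H7. The step drawn here, read from left to right, is a syn addition of a sulfenic acid to an alkyne over five centres, giving the vinyl sulfoxide.

On the left stand two molecules. The alkyne `[CH:5]#[C:4]Cc1ccccc1Cl` is a chlorobenzene whose neighbouring ring carbon carries a methylene group, and that methylene group is bonded to C4, the inner carbon of the triple bond; C5 is the terminal carbon and bears a hydrogen. The sulfenic acid `C[S:2][OH:7]` holds its hydroxyl hydrogen H7 on O7, and O7 is bonded to the sulfur S2, which also carries a methyl group.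

On the right stands one molecule, the vinyl sulfoxide `C[S@@:2](=[O:7])/[CH:5]=[CH:4]/Cc1ccccc1Cl`. C4-C5, a triple bond in the alkyne, is drawn as a double bond here, with S2 and H7 on the same side of it and the methylene group on the opposite side from S2. The sulfur-oxygen bond, single in the acid, is drawn double in the sulfoxide, and S2 is a stereocentre there, drawn with one configuration.

The level is B3LYP-D3(BJ)/def2-SVP in the gas phase, for geometries and harmonic frequencies too; both reaction energies are taken between the separate, relaxed molecules of the two sides, the reactant side's energy being taken off the product side's; throughout this class two molecules become one. The correction of this step is +2.9 kcal/mol: its reaction energy is -26.2 kcal/mol in electronic energy and -23.3 kcal/mol with zero-point energy. Every vibration keeps some energy even at absolute zero, its zero-point energy; where two molecules join, part of their translation and rotation turns into new vibrations, which add to the product side's zero-point energy. Whatever the class, over 22,029 computed steps in which two molecules become one, the largest with 28 non-hydrogen atoms, the median of the corrections is +4.5 kcal/mol and four in five fall between +3.4 kcal/mol and +5.6 kcal/mol; without a class to go by, the estimate is the electronic reaction energy plus 4.5 kcal/mol, give or take 1.1 kcal/mol. That margin comes from the classes counted, most of them cycloadditions, and holds less often outside them. Narrowed to this class (289 counted steps) the median correction is +2.9 kcal/mol and four in five fall between +2.7 kcal/mol and +3.1 kcal/mol; the step told here stands inside that range. To estimate the reaction energy with zero-point energy of a further step of this class, add 2.9 kcal/mol to its electronic reaction energy and allow 0.2 kcal/mol, that range's farthest reach from its median; it is the correction's spread that the margin measures: how accurate the reaction energy is at this level is another matter. On this step, by the count of molecules alone, -26.2 kcal/mol plus 4.5 kcal/mol gives -21.7 kcal/mol, 1.6 kcal/mol from the computed -23.3 kcal/mol: outside the count's margin of 1.1 kcal/mol. The class's rule on this step: -26.2 kcal/mol plus 2.9 kcal/mol gives -23.3 kcal/mol, which is the computed value to the tenth; of the two the class's rule lands nearer.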